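The bonds to be made in `[CH2:9]=[NH+:4][CH2-:8].COC(=O)O[CH:5]=[C:3](C)C>>COC(=O)O[C@@H:5]1[CH2:9][NH:4][CH2:8][C:3]1(C)C` are C9-C5 and C8-C3. As drawn, no bond is lost outright. C9-N4 drops to a single bond. C5-C3 drops to a single bond.

Now the two structures. In `[CH2:9]=[NH+:4][CH2-:8]`, C9 is joined to N4 by a double bond, N4 carries a hydrogen and the formal positive charge, and C8 carries the formal negative charge. In `COC(=O)O[CH:5]=[C:3](C)C`, C5 bears a hydrogen and the oxygen of the methoxycarbonyloxy group, while C3 bears two methyl groups. The ring of the drawn product holds five atoms: C5, C9, N4, C8 and C3. N4 keeps its hydrogen there and has no formal charge.

The step drawn here, read from left to right, is a 1,3-dipolar cycloaddition of an azomethine ylide to an alkene.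

Where do the structures of the path come from? The saddle point and the minima on both sides were optimised at B3LYP-D3(BJ)/def2-SVP in the gas phase. At the saddle point the reacting atoms form a ring of five atoms, and the arrangement there is exo.

Three questions are open. How high is the barrier at that level? What do the other two levels give on those structures? How far does each of them stand from the level of the structures?

Unless the sentence names something else, read every energy as electronic energy at B3LYP-D3(BJ)/def2-SVP in the gas phase and every barrier as measured from the separated molecules.

The calculation assigns the saddle point a 0.0 kcal/mol barrier in electronic energy above the separated molecules at B3LYP-D3(BJ)/def2-SVP in the gas phase. The two partners also form a complex on the way in, and from there the saddle point has a 10.0 kcal/mol barrier in electronic energy above the complex of the two partners at B3LYP-D3(BJ)/def2-SVP in the gas phase. Counted from the complex of the two partners the barrier in electronic energy at B3LYP-D3(BJ)/def2-SVP in the gas phase is 10.0 kcal/mol higher than counted from the separated molecules. Keep basis-set superposition in mind: with a double-zeta basis, partners that sit close use each other's basis functions, so the complex and the saddle point both come out a few kcal/mol too low relative to the separated molecules.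

What do the other levels give for the barrier? A single point on the stored structures yields a 2.3 kcal/mol barrier in electronic energy above the separated molecules at ωB97M-V/def2-TZVP//B3LYP-D3(BJ)/def2-SVP in the gas phase. The next single point yields a 4.3 kcal/mol barrier in electronic energy above the separated molecules at ωB97X-D/def2-TZVP//B3LYP-D3(BJ)/def2-SVP in the gas phase.

What of the whole step, from the separated partners to `COC(=O)O[C@@H]1CNCC1(C)C`? The level of the structures assigns it a reaction energy that comes to -64.7 kcal/mol in electronic energy between the separate, relaxed molecules of the two sides at B3LYP-D3(BJ)/def2-SVP in the gas phase. The single points assign it a reaction energy that comes to -73.1 kcal/mol in electronic energy between the separate, relaxed molecules of the two sides at ωB97M-V/def2-TZVP//B3LYP-D3(BJ)/def2-SVP in the gas phase, and then a reaction energy that comes to -70.0 kcal/mol in electronic energy between the separate, relaxed molecules of the two sides at ωB97X-D/def2-TZVP//B3LYP-D3(BJ)/def2-SVP in the gas phase.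

How far, then, does each barrier stand from the level of the structures? Taking the levels in the same order, with B3LYP-D3(BJ)/def2-SVP as the reference, ωB97M-V/def2-TZVP//B3LYP-D3(BJ)/def2-SVP gives a barrier, counted from the separated molecules, that is 2.3 kcal/mol higher, in electronic energy in the gas phase. For the remaining level, with B3LYP-D3(BJ)/def2-SVP as the reference, ωB97X-D/def2-TZVP//B3LYP-D3(BJ)/def2-SVP gives a barrier, counted from the separated molecules, that is 4.3 kcal/mol higher, in electronic energy in the gas phase.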